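The bonds to be made and broken carry their atom labels in `[CH:9]#[N+:2][CH2-:7].O=C(C1CC1)[CH:5]=[CH2:1]>>O=C(C1CC1)[C@@H:5]1[CH2:7][N:2]=[CH:9][CH2:1]1`. The step drawn here, read from left to right, is a 1,3-dipolar cycloaddition of a nitrile ylide to an alkene. Two new carbon-carbon bonds are needed, C9-C1 and C7-C5, and no bond between two atoms is severed outright. The three-atom component is the small ylide, a chain of C9, N2 and C7. C9 bears one hydrogen and is triple-bonded to N2. N2 carries the formal positive charge and is singly bonded to C7, a methylene carbon with the formal negative charge. This molecule has no substituent. The two-atom component is a vinyl ketone. Its carbon-carbon double bond joins C1, a terminal methylene carbon, to C5, which bears one hydrogen and the carbonyl carbon. That carbonyl carbon holds a doubly bonded oxygen and, on its other side, a cyclopropyl group, a three-membered ring of carbons. The carbonyl group and the cyclopropyl ring stand outside the bonds that change. C9 of the ylide bonds to C1, the methylene end of the alkene, and C7, the other end of the ylide, bonds to C5, the carbon that bears the ketone. In the alkene, C1-C5 drops to a single bond. The new ring of the neutral product has five members: C5, C7, N2, C9 and C1, with a carbon-nitrogen double bond between N2 and C9 in place of the triple bond of the ylide. C5 now bears the ketone group, one hydrogen and two ring neighbours, and is a stereocentre drawn in one configuration. Counted from the complex of the two partners: electronic energies, gas phase, geometries from B3LYP-D3(BJ)/def2-SVP throughout. From the separated molecules this step's barrier at M06-2X/def2-TZVP reads -1.5 kcal/mol: the minus sign means that the saddle point lies below them; they first bind to a complex 4.6 kcal/mol below them, and from that complex the barriers here are counted. This step's barrier reads 3.1 kcal/mol at M06-2X/def2-TZVP and 3.2 kcal/mol at ωB97M-V/def2-TZVP, a move by +0.1 kcal/mol. Over 193 steps of the class, computed alike, that change has a median of 0.0 kcal/mol; its middle eight tenths run from -0.3 kcal/mol to +0.5 kcal/mol: this step lies inside that span. A small median move, 0.0 kcal/mol: what counts on a next step of this class computed alike is the allowance, 0.5 kcal/mol around the barrier at M06-2X/def2-TZVP with the median added: it held in eight of ten or more of these steps. For this step the sum is 3.1 kcal/mol and the barrier at ωB97M-V/def2-TZVP 3.2 kcal/mol: 0.1 kcal/mol apart, within the allowance; without the median added the miss is 0.1 kcal/mol; this step is itself among the 193 steps counted.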